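Which bonds have to be made and broken in `O=C1CC[N+:2](=[CH2:4])[N-:5]1.C[C:3](CO)=[CH2:6]>>C[C@:3]1(CO)[CH2:4][N:2]2CCC(=O)[N:5]2[CH2:6]1`: C4-C3 and N5-C6, and which others?

As drawn, from left to right, this step is a 1,3-dipolar cycloaddition of an azomethine imine to an alkene.

What is the dipole? It is `O=C1CC[N+:2](=[CH2:4])[N-:5]1`, a five-membered ring of N2, N5, a carbonyl carbon and two methylene carbons. N2 carries the positive charge and a double bond to C4, a methylene carbon outside the ring. N5 carries the negative charge and is bonded to N2 and to the carbonyl carbon.

What is the alkene? It is `C[C:3](CO)=[CH2:6]`, in which C3 and C6 share the double bond. C6 is a terminal methylene carbon. C3 bears a methyl group and a hydroxymethyl group.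

What happens to the bonds between these atoms? C4-C3 forms, and N5-C6 forms in the same step. C4-N2 drops to a single bond, and C3-C6 drops to a single bond.

What is new in the product `C[C@:3]1(CO)[CH2:4][N:2]2CCC(=O)[N:5]2[CH2:6]1`? A new five-membered ring of N2, C4, C3, C6 and N5 shares both nitrogen atoms with the ring of the dipole. C3 now bears four carbon substituents, and N2 and N5 carry no formal charge.

Both barriers start from the separated molecules; B3LYP-D3(BJ)/def2-SVP is the level of geometries, harmonic frequencies and energies alike; the gases are ideal, 1 atm each, 298.15 K; in this class two molecules meet at the saddle point. From electronic to Gibbs free energy a barrier adds three changes: zero-point energy, thermal enthalpy, and entropy times minus the temperature. This step shows 7.9 kcal/mol as electronic barrier and 23.4 kcal/mol in free energy, hence a correction of +15.5 kcal/mol. Two molecules become one unit at the saddle point, so free motion turns into vibration: the entropy term alone comes to +14.6 kcal/mol. A median correction of +15.1 kcal/mol comes from 339 counted steps of the class; the range +14.2 kcal/mol to +16.0 kcal/mol covers four of five; the step told here lies inside that range. A margin of 0.9 kcal/mol around the electronic barrier plus 15.1 kcal/mol took in at least four in five of these steps: keep it for a further step. On this step the rule predicts 23.0 kcal/mol, the calculation finds 23.4 kcal/mol, 0.4 kcal/mol away, inside the margin.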